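`c1coc(/[CH:8]=[CH:6]/[CH:4]=[CH2:9])c1.CC(=O)/[CH:7]=[CH:2]/Cl`

The bonds I have to make are C9-C7 and C8-C2, and I read them off the drawn step: `c1coc(/[CH:8]=[CH:6]/[CH:4]=[CH2:9])c1.CC(=O)/[CH:7]=[CH:2]/Cl>>CC(=O)[C@H:7]1[CH2:9][CH:4]=[CH:6][C@H:8](c2ccco2)[C@@H:2]1Cl`. No bond breaks outright. C7-C2 drops to a single bond. C9-C4 drops to a single bond, C6-C8 drops to a single bond, and C4-C6 rises to a double bond. Now I check the atoms. C8 carries the furan ring, C9 is the methylene end of the chain, C7 carries the acetyl group and C2 carries the chlorine. Reading the new connections, C7, C9, C4, C6, C8 and C2 close a six-membered ring in the product. The step drawn here, read from left to right, is a Diels-Alder reaction. The transition state is exo, with the acetyl carbonyl group s-cis to the C7-C2 double bond, and its reacting atoms form a ring of six atoms.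

Now the open questions. How high is the climb to that saddle point? Counted from where? And how far does the number move when I keep the geometries and change the method?

I fix the convention now: the level is ωB97M-V/def2-TZVP//B3LYP-D3(BJ)/def2-SVP in the gas phase, the energies are given in electronic energy and a barrier is counted from the separated molecules, unless something else is named. On that count the calculation gives a 17.3 kcal/mol barrier in electronic energy above the separated molecules at ωB97M-V/def2-TZVP//B3LYP-D3(BJ)/def2-SVP in the gas phase. Separated molecules are one starting point. The two partners also form a complex, a minimum at the reactant end of the path, and I move the zero to it. The same saddle point now carries a 20.7 kcal/mol barrier in electronic energy above the complex of the two partners at ωB97M-V/def2-TZVP//B3LYP-D3(BJ)/def2-SVP in the gas phase.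

How far apart do the two zeros lie at the level of the geometries? I go to that level next. There the calculation has an 11.9 kcal/mol barrier in electronic energy above the separated molecules at B3LYP-D3(BJ)/def2-SVP in the gas phase. Counted from the complex of the two partners the barrier in electronic energy at B3LYP-D3(BJ)/def2-SVP in the gas phase is 5.5 kcal/mol higher than counted from the separated molecules. Keep basis-set superposition in mind: with a double-zeta basis, partners that sit close use each other's basis functions, so the complex and the saddle point both come out a few kcal/mol too low relative to the separated molecules.

Now I keep every geometry and change only the method. The barrier in electronic energy above the separated molecules in the gas phase, always with the saddle point and the minima on both sides as optimised at B3LYP-D3(BJ)/def2-SVP, comes to 11.9 kcal/mol at B3LYP-D3(BJ)/def2-SVP, 14.2 kcal/mol at M06-2X/6-311+G(d,p), 13.6 kcal/mol at M06-2X/6-31G(d), 19.9 kcal/mol at ωB97X-D/def2-TZVP and 17.3 kcal/mol at ωB97M-V/def2-TZVP. I take the shifts one at a time, each counted against the geometry's own level. From B3LYP-D3(BJ)/def2-SVP to M06-2X/6-31G(d)//B3LYP-D3(BJ)/def2-SVP the barrier, counted from the separated molecules, rises by 1.7 kcal/mol; both barriers are in electronic energy in the gas phase. Then, from B3LYP-D3(BJ)/def2-SVP to M06-2X/6-311+G(d,p)//B3LYP-D3(BJ)/def2-SVP the barrier, counted from the separated molecules, rises by 2.3 kcal/mol; both barriers are in electronic energy in the gas phase. And then, from B3LYP-D3(BJ)/def2-SVP to ωB97X-D/def2-TZVP//B3LYP-D3(BJ)/def2-SVP the barrier, counted from the separated molecules, rises by 8.0 kcal/mol; both barriers are in electronic energy in the gas phase.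

Where does the step lead? The path has a reaction energy of -30.7 kcal/mol in electronic energy between the minima at the two ends of the path at B3LYP-D3(BJ)/def2-SVP in the gas phase. The step has a reaction energy of -36.6 kcal/mol in electronic energy between the minima at the two ends of the path at ωB97M-V/def2-TZVP//B3LYP-D3(BJ)/def2-SVP in the gas phase.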